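The question is along what path the four-membered ring in `N#Cc1cccc([C@H:3]2[CH2:2][CH:7]=[N:4]2)c1>>N#Cc1cccc(/[CH:3]=[N:4]/[CH:7]=[CH2:2])c1` passes into the open chain, and how high the barrier on the way is.

Four bonds have to be accounted for. C2-C3 breaks. C2-C7 rises to a double bond, N4-C3 rises to a double bond, and C7-N4 drops to a single bond. No pair of atoms that is unbonded on the left ends up bonded on the right, so the list holds one break and three changes of order.

The reactant holds a four-membered ring. Its atoms are C2, C3, N4 and C7, linked in that order and closed by the bond from C7 back to C2. C3 carries one hydrogen and the benzene ring with the cyano group, C2 is a methylene group, and C7 carries one hydrogen and is doubly bonded to N4. The benzene ring and the cyano group stand outside the list of changing bonds. On the right the same four atoms form an open chain in the order C3, N4, C7, C2, with the benzene ring still on C3 and C2 as a methylene end.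

The step drawn here, read from left to right, is a four-electron ring opening of a 1-azetine.

Three questions stand open. How high is the barrier? Where on the path does the transition state lie? And in how many stages do the bonds change?

Two conventions apply to the path. What follows is electronic energy at B3LYP-D3(BJ)/def2-SVP in the gas phase wherever nothing else is named, with each barrier counted from the minimum at the reactant end of the path. Charges are IAO charges and bond orders are Wiberg bond orders in the IAO basis.

The bond to watch is C2-C3, the only one of the four that breaks. Take a point near the start of the stretch of change and look at the distance between C2 and C3. In the calculation, 4% into the stretch of the path in which the bonds change, the electronic energy at B3LYP-D3(BJ)/def2-SVP in the gas phase stands at 11.2 kcal/mol above the minimum at the reactant end of the path; C2-C3 is 1.77 Å long (bond order 0.91).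

Next comes the height of the saddle point on this path. The step carries a barrier of 26.6 kcal/mol in electronic energy above the minimum at the reactant end of the path at B3LYP-D3(BJ)/def2-SVP in the gas phase, and next to it stands a barrier of 30.5 kcal/mol in electronic energy above the minimum at the reactant end of the path at ωB97M-V/def2-TZVP//B3LYP-D3(BJ)/def2-SVP in the gas phase.

With the height in hand, the place of the saddle point along the stretch is the next thing to fix. The transition state lies at 41% of the stretch of the path in which the bonds change, and judged by how far the bond changes have come, the transition state is central.

The breaking bond has a midpoint of its own to locate. At what point of the stretch does C2-C3 stand midway between its two ends? C2-C3 is half changed at 44% of the stretch of the path in which the bonds change.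

How many stages, then, does the change of the four bonds take? Along the path the bonds change in one stage.

On the far side of the transition state, C2 and C3 are the atoms to look at once more, with the energy beside them. 73% into the stretch of the path in which the bonds change, the electronic energy at B3LYP-D3(BJ)/def2-SVP in the gas phase stands at 14.7 kcal/mol above the minimum at the reactant end of the path; C2-C3 is 2.35 Å long (bond order 0.20). At 73% of that stretch the path is not yet at its end: the energy there lies 27.4 kcal/mol above the minimum at the product end of the path. The step has a reaction energy in electronic energy between the minima at the two ends of the path at B3LYP-D3(BJ)/def2-SVP in the gas phase that comes to -12.7 kcal/mol.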